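`CC(C)C[C:10]([C:4](C)=[O:3])=[C:1]=[O:2].C[C:8]#[CH:9]>>CC(C)C[c:10]1[c:4](C)[o:3][cH:9][c:8](C)[c:1]1=[O:2]`

`COC(OC)[C:10](=[C:1]=[O:2])[C:4](C)=[O:3].C[C:8]#[CH:9]>>COC(OC)[c:10]1[c:1](=[O:2])[c:8](C)[cH:9][o:3][c:4]1C`

The pair shown is made of two reactions of a single class: each time, from left to right as drawn, a [4+2] cycloaddition of an alpha-oxoketene with an alkyne to a 4H-pyran-4-one.

A single group on C10 separates the two: it is an isobutyl group in the isobutyl member and a dimethoxymethyl group in the dimethoxymethyl member. On the left-hand side of each reaction stand two molecules. One is the alpha-oxoketene, in which C10 is double-bonded to C1, C1 is double-bonded to O2, and C10 also carries the acetyl carbon C4 with its double bond to O3. The other is the alkyne, with a triple bond between C8, which bears a methyl group, and C9, which bears a hydrogen. The right-hand side of each is one molecule with a six-membered ring of five carbons and one oxygen. In both members two bonds are new there, O3-C9 and C1-C8, and the ring runs O3, C4, C10, C1, C8, C9. O3-C4 drops to a single bond, C10-C1 drops to a single bond, C4-C10 rises to a double bond, and C9-C8 drops from a triple to a double bond. No bond breaks. The varied group is bonded to C10 on both sides. C10 is an atom whose bonds change, through C4-C10 and C10-C1, and it stands next to C1, one end of the new bond C1-C8.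

Only the kind of energy changes; level and medium stay B3LYP-D3(BJ)/def2-SVP and the gas phase; which member has the lower, that is the more negative, reaction energy is said only for differences above 1.0 kcal/mol; one definition serves both members: right-hand side less left-hand side, taken between the separate, relaxed molecules of the two sides; structures are not part of the comparison: reactants and products are those of B3LYP-D3(BJ)/def2-SVP, and so are the harmonic frequencies; free energy is meant at 298.15 K, with each molecule as an ideal gas at 1 atm; where two molecules become one, the free motion of two is traded for vibration in one, and the entropy so lost puts the reaction energy in free energy above the electronic one.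

Taken in electronic energy, the reaction energy is -63.7 kcal/mol in the isobutyl member's case and -64.0 kcal/mol in the dimethoxymethyl member's; neither is named as the lower, since 0.3 kcal/mol is too close to call.

The reaction energies in free energy are -44.0 kcal/mol (the isobutyl member) and -45.1 kcal/mol (the dimethoxymethyl member): the dimethoxymethyl member is lower in reaction energy by 1.1 kcal/mol.

The dimethoxymethyl member's reaction energy less the isobutyl member's equals the energy of an exchange on paper, in which the dimethoxymethyl member's reaction runs forwards and the isobutyl member's backwards.

The shifts from electronic energy to free energy are +19.7 kcal/mol (the isobutyl member) and +18.9 kcal/mol (the dimethoxymethyl member); the difference between the two changes by 0.8 kcal/mol, from -0.3 kcal/mol to -1.1 kcal/mol.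

For 333 counted pairs from 229 reactions of the class, the median shift of a reaction energy is 18.8 kcal/mol in size, the median change of a difference 0.5 kcal/mol; eight in ten differences change by 1.1 kcal/mol or less; of 217 pairs with a lower member in electronic energy, that member is still the lower in free energy in 201, the other one in none, and the call is too close in 16; the pairs counted for the class include this pair.

For one more pair from the class, take the difference in free energy to be its value in electronic energy: within 1.1 kcal/mol of that value eight times out of ten; the lower member stays the lower in 201 of 217 pairs that can be ranked; single reaction energies are shifted at least twice as much, 18.8 kcal/mol against 0.5 kcal/mol in the median; the counts compare one setting with the other and give no verdict on the harmonic treatment.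

Held against that rule, this pair's difference changes by 0.8 kcal/mol, within the rule's 1.1 kcal/mol; in electronic energy no lower member can be named, while in free energy the dimethoxymethyl member lies lower.

How often such an estimate holds was counted on some computed cases of the class; for further cases it may hold less often.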